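`CC(C)(C)[N+:4](=[CH2:1])[O-:7].CS[C:8]#[CH:5]`

Five atoms make up the ring in which the bonds change: C1, N4 and O7 of one molecule, C5 and C8 of the other. The first molecule is `CC(C)(C)[N+:4](=[CH2:1])[O-:7]`. Its methylene carbon C1 is drawn with a double bond to N4, which carries a formal positive charge and a tert-butyl group, and N4 is joined to O7, which carries the formal negative charge. The second molecule is `CS[C:8]#[CH:5]`, an alkyne whose carbon C8 bears a methylthio group and whose carbon C5 bears a hydrogen atom. The product is `CS[C:8]1=[CH:5][O:7][N:4](C(C)(C)C)[CH2:1]1`, a five-membered heterocycle without formal charges.

Reading the drawn structures side by side gives the list of changes. C1-C8 forms and O7-C5 forms, and these two new bonds close the ring. C1-N4 drops to a single bond. The triple bond between the two alkyne carbons is drawn as a double bond in the product. The methylthio group stays on C8 and the tert-butyl group stays on N4 throughout.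

The drawing leaves several things open. How high does the energy stand along the way from the two molecules to the ring? Where on the path does the transition state lie? Do the carbon-carbon bond and the carbon-oxygen bond close together, or one after the other? These questions call for bond orders and energies, and each needs a convention. Throughout, by bond order is meant the Wiberg bond order in the IAO basis. As for the second convention, energies are given in electronic energy at B3LYP-D3(BJ)/def2-SVP in the gas phase, unless something else is named, and a barrier is counted from the complex of the two partners.

The path is followed from the reactant end. The things to look at there are the two gaps across which the ring will close, one at each end of the three-atom unit, and the energy that goes with them. In the calculation, 1% into the stretch of the path in which the bonds change, the electronic energy at B3LYP-D3(BJ)/def2-SVP in the gas phase stands at 5.0 kcal/mol above the complex of the two partners; C1-C8 is 2.74 Å long (bond order 0.05), O7-C5 is 2.45 Å long (0.08).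

The next thing to locate is the top of the energy profile. According to the computed path, the transition state comes at 43% of the stretch of the path in which the bonds change. The height of that point comes out as a barrier of 12.5 kcal/mol in electronic energy above the complex of the two partners at B3LYP-D3(BJ)/def2-SVP in the gas phase. A single-point energy on the same geometry yields a barrier of 15.3 kcal/mol in electronic energy above the complex of the two partners at ωB97M-V/def2-TZVP//B3LYP-D3(BJ)/def2-SVP in the gas phase.

Beyond the top, the same two contacts are examined again, now on the product side of the path, along with the position of the energy relative to the starting complex. Here 76% into the stretch of the path in which the bonds change, the electronic energy at B3LYP-D3(BJ)/def2-SVP in the gas phase stands at 5.8 kcal/mol below the complex of the two partners; C1-C8 is 1.82 Å long (bond order 0.78), O7-C5 is 1.71 Å long (0.77).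

What remains is the question of sequence for the two ring-closing bonds, which is judged over the whole stretch and for both ends of the three-atom unit. The calculation finds that along the path C1-C8 and O7-C5 change together.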